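In the drawn reaction `COC[C:10]#[N+:4][CH-:6][C:3]1=[C:7]([CH3:9])CCC1>>COC/[CH:10]=[N:4]/[CH:6]=[C:3]1/CCC[C:7]1=[CH2:9]`, the nitrile carbon C10 carries a methoxymethyl group, and N4 beside it holds the formal positive charge. C6, a carbon with one hydrogen, holds the formal negative charge and stands on C3. C3 is doubly bonded to C7, and both belong to a carbocycle. That carbocycle has five ring atoms. C7 bears the methyl group C9, and H9 is one of its three hydrogens. As drawn, from left to right, this step is a [1,6] shift of hydrogen from a methyl group, cis to the dipole on the far carbon of the vinyl group, to the nitrile carbon of a C-vinyl nitrile ylide, giving a 2-azatriene. H9-C10 forms and H9-C9 breaks. Across the chain, C9-C7 rises to a double bond, C3-C6 rises to a double bond, C7-C3 drops to a single bond, and N4-C10 drops from a triple to a double bond. By bond order is meant the Wiberg bond order in the IAO basis, by charge the IAO charge, at B3LYP-D3(BJ)/def2-SVP. How long are the two bonds to H9 at the transition state, how far has each changed, and where does that point lie between reactant and product? The optimised structure has 1.39 Å for H9-C10 and 1.33 Å for H9-C9 at the transition state. The ends of the path supply the comparison, with H9-C9 at 1.10 Å at the reactant end of the path and H9-C10 at 1.11 Å at the product end of the path. In bond order, the saddle point carries a bond order of 0.42 for H9-C10 at the transition state and a bond order of 0.50 for H9-C9. H9-C10 has made 46% of its change in bond order, and H9-C9 has made 47% of its change in bond order. At the transition state, H9-C9 and H9-C10 are about equally far along, with a synchronicity of 0.98 at the transition state. Along the carbon chain, the same point shows a bond order of 1.26 for C9-C7 at the transition state, a bond order of 1.29 for C3-C6 and a bond order of 1.48 for C7-C3. The link between N4 and C6, drawn single on both sides, carries a bond order of 1.42 for N4-C6. Placed on the path, this is a central transition state, and the path has a single stage. Does H9 change its charge on the way to this point? Beside a charge of 0.13 e on H9 at the reactant end of the path stands a charge of 0.13 e on H9 at the transition state. How high is the climb to this point? The level is ωB97M-V/def2-TZVP//B3LYP-D3(BJ)/def2-SVP in the gas phase, the energies are given in electronic energy and a barrier is counted from the reactant at its lowest located minimum, unless something else is named. The calculation gives an 18.7 kcal/mol barrier at ωB97M-V/def2-TZVP//B3LYP-D3(BJ)/def2-SVP in the gas phase, in electronic energy, above the reactant at its lowest located minimum. And where does the step end? The step closes with a -22.0 kcal/mol reaction energy at ωB97M-V/def2-TZVP//B3LYP-D3(BJ)/def2-SVP in the gas phase, in electronic energy, between the reactant and the product, each at its lowest located minimum.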